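The reactant `[H]/N=[C:3](/N)[CH2:4][N:6]=[CH2:7]` carries an amidine carbon, C3, which bears an imino nitrogen and an amino group. C3 is joined to the methylene carbon C4, and C4 is joined to the imine nitrogen N6, which is doubly bonded to the terminal methylene C7. In the product `[H]/N=[C:3](/N)[N+:6](=[CH2:4])[CH2-:7]` the amidine carbon sits on N6, which now has a formal positive charge, and C7 is drawn with a formal negative charge.

Which bonds must change to get there? C3-N6 forms and C3-C4 breaks, so the amidine group moves from carbon to the neighbouring nitrogen. As drawn, C4-N6 rises to a double bond and C7-N6 drops to a single bond. The reacting atoms C3, C4 and N6 form a ring of three atoms at the transition state.

What would one expect from the structures alone? The forecaster reasoned that a charge-separated product should lie high above the neutral reactant, so that the transition state should come late. The forecaster pictured C3 bridging C4 and N6 with cationic character spread over its two nitrogen substituents. It reasoned that C3-C4 would have to give way to release C3 into the bridge, so that breaking would come before the making of C3-N6. The forecaster thought that the remaining atoms would act as a single conjugated unit, so that no intermediate and no second event should appear. The forecaster expected a high barrier, since a carbon-carbon single bond would have to break while charge separates.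

Two conventions are needed to follow the path. For the energies, the level is B3LYP-D3(BJ)/def2-SVP in the gas phase and the energies are given in electronic energy, unless something else is named; a barrier is counted from the minimum at the reactant end of the path. For the bonds, bond orders are Wiberg bond orders in the IAO basis.

Where do the migrating carbon and its two partners stand at the start of the stretch? In the calculation, 3% into the stretch of the path in which the bonds change, the electronic energy at B3LYP-D3(BJ)/def2-SVP in the gas phase stands at 22.9 kcal/mol above the minimum at the reactant end of the path; C3-N6 is 2.12 Å long (bond order 0.05), C3-C4 is 1.65 Å long (0.88).

The next thing to look at is the top of the climb. Its place on the path is this: the transition state comes at 60% of the stretch of the path in which the bonds change. The optimised saddle point corresponds to a barrier of 71.7 kcal/mol in electronic energy above the minimum at the reactant end of the path at B3LYP-D3(BJ)/def2-SVP in the gas phase. A single-point energy on the same geometry yields a barrier of 78.3 kcal/mol in electronic energy above the minimum at the reactant end of the path at ωB97M-V/def2-TZVP//B3LYP-D3(BJ)/def2-SVP in the gas phase. On the height, the blind forecast of 42.0 kcal/mol for the barrier in electronic energy above the minimum at the reactant end of the path at B3LYP-D3(BJ)/def2-SVP in the gas phase came out 29.7 kcal/mol too low. As to the position of the saddle point, the blind forecast that the transition state would be late does not hold: judged by how far the bond changes have come, the transition state is central.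

What does the three-atom ring look like beyond the top, on the product side? There, 76% into the stretch of the path in which the bonds change, the electronic energy at B3LYP-D3(BJ)/def2-SVP in the gas phase stands at 66.0 kcal/mol above the minimum at the reactant end of the path; C3-N6 is 1.70 Å long (bond order 0.66), C3-C4 is 2.16 Å long (0.15).

Do the two bonds to C3 change in sequence? The calculation locates each midpoint: C3-C4 is half changed at 49% of the stretch of the path in which the bonds change, and C3-N6 is half changed at 60% of that stretch. The blind forecast that C3-C4 would change before C3-N6 along the path has the numbers leaning in its favour: they put C3-C4 ahead, though not by enough on every measure for a firm call.

Is there any second event on the way to the product? Regarding the course of the path as a whole, the forecast that the path would run in one stage holds: along the path the bonds change in one stage.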